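In `C[CH:9]=[C:5]=O.CC(C)(C)OC[CH:2]=[O:1]>>CC(C)(C)OC[C@@H:2]1[C@@H:9](C)[C:5](=O)[O:1]1`, C9 bears a methyl group and a hydrogen, and C2 bears a hydrogen and a methylene group carrying a tert-butoxy group. The step drawn here, read from left to right, is a [2+2] cycloaddition of a ketene with a carbonyl compound to a beta-lactone. The ketene `C[CH:9]=[C:5]=O` is methylketene, a chain of three heavy atoms beyond the methyl group: C9 is double-bonded to C5, and C5 is double-bonded to an oxygen atom that carries no label. The carbonyl compound `CC(C)(C)OC[CH:2]=[O:1]` is an aldehyde with C2 double-bonded to O1, and its side chain is an ether. The product `C[C@H:9]1[C:5](=O)[O:1][C@@H:2]1COC(C)(C)C` contains a four-membered ring of three carbons and one oxygen. On the product side, C9-C2 is a new bond, joining the methyl-bearing carbon of the ketene to the former aldehyde carbon. C5-O1 is a new bond as well, joining the other ketene carbon to the former aldehyde oxygen. C9-C5 drops to a single bond, and C2-O1 drops to a single bond. In the product, C9 and C2 are neighbouring stereocentres, each still bearing its hydrogen and each drawn with a defined configuration. By reaction energy is meant the difference between the separate, relaxed molecules of the two sides; the comparison is of electronic energies in the gas phase; both levels are run on one set of geometries, from B3LYP-D3(BJ)/def2-SVP. For this step the calculation gives a reaction energy of -31.7 kcal/mol at B3LYP/def2-SVP and of -36.0 kcal/mol at B3LYP-D3(BJ)/def2-SVP: the reaction energy shifts by -4.3 kcal/mol. Among the 383 steps counted for this class, shifts run from -7.2 kcal/mol to -4.3 kcal/mol in eight cases of ten, with a median of -5.6 kcal/mol; this step is among those counted and lies at the upper end of that span. For a further step in this class, take 5.6 kcal/mol off its reaction energy at B3LYP/def2-SVP to estimate the one at B3LYP-D3(BJ)/def2-SVP, allowing 1.6 kcal/mol, as far as that span reaches from the median; it is the shift's spread that the margin measures: how near either level comes to the true value is another matter. Applied to this step, the rule turns -31.7 kcal/mol into -37.3 kcal/mol (less 5.6 kcal/mol); at B3LYP-D3(BJ)/def2-SVP the calculation gives -36.0 kcal/mol; 1.3 kcal/mol apart, inside the margin.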